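The structures come first: `C[S:4][O:3][C:2](C)(C)[C:7]#[C:5]C1OCCO1>>C[S@@:4](=[O:3])[C:5](C1OCCO1)=[C:7]=[C:2](C)C`. On the left a methyl group sits on S4, and O3 joins S4 to C2. C2 carries two methyl groups and is bonded to C7, one end of the triple bond. C5, the other end of that triple bond, bears a five-membered ring with two oxygen atoms. On the right S4 holds O3 and its methyl group and is bonded to C5, and C5, C7 and C2 form a chain of two double bonds.

Which bonds must change? C5-S4 forms and C2-O3 breaks. C7-C2 rises to a double bond, and O3-S4 rises to a double bond. The step drawn here, read from left to right, is a [2,3]-sigmatropic rearrangement of a propargylic sulfenate to an allenyl sulfoxide.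

Where do the structures of the path come from? The saddle point and the minima on both sides were optimised at B3LYP-D3(BJ)/def2-SVP in the gas phase, and at the saddle point the reacting atoms form a ring of five atoms. Every other level here is a single point on those structures.

How high is the barrier of this step, what is its reaction energy, and what do the other levels give on the same structures? Energies are given in electronic energy at B3LYP-D3(BJ)/def2-SVP in the gas phase and a barrier is counted from the reactant at its lowest located minimum, unless something else is named. The calculation arrives at a barrier of 18.6 kcal/mol in electronic energy above the reactant at its lowest located minimum at B3LYP-D3(BJ)/def2-SVP in the gas phase. For the step as a whole there is a 4.3 kcal/mol reaction energy in electronic energy between the reactant and the product, each at its lowest located minimum at B3LYP-D3(BJ)/def2-SVP in the gas phase.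

What does M06-2X/6-31G(d) give for this saddle point? Its answer is a barrier of 25.4 kcal/mol in electronic energy above the reactant at its lowest located minimum at M06-2X/6-31G(d)//B3LYP-D3(BJ)/def2-SVP in the gas phase. Beside it stands an 8.3 kcal/mol reaction energy in electronic energy between the reactant and the product, each at its lowest located minimum at M06-2X/6-31G(d)//B3LYP-D3(BJ)/def2-SVP in the gas phase. From B3LYP-D3(BJ)/def2-SVP to M06-2X/6-31G(d)//B3LYP-D3(BJ)/def2-SVP the barrier, counted from the reactant at its lowest located minimum, rises by 6.8 kcal/mol; both barriers are in electronic energy in the gas phase.

Next in turn comes PBE0-D3(BJ)/def2-TZVP. On those geometries the step has a barrier of 14.8 kcal/mol in electronic energy above the reactant at its lowest located minimum at PBE0-D3(BJ)/def2-TZVP//B3LYP-D3(BJ)/def2-SVP in the gas phase. The two ends of the step are separated by a -9.3 kcal/mol reaction energy in electronic energy between the reactant and the product, each at its lowest located minimum at PBE0-D3(BJ)/def2-TZVP//B3LYP-D3(BJ)/def2-SVP in the gas phase. From B3LYP-D3(BJ)/def2-SVP to PBE0-D3(BJ)/def2-TZVP//B3LYP-D3(BJ)/def2-SVP the barrier, counted from the reactant at its lowest located minimum, falls by 3.8 kcal/mol; both barriers are in electronic energy in the gas phase.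

And ωB97M-V/def2-TZVP? The saddle point stands at a barrier of 20.4 kcal/mol in electronic energy above the reactant at its lowest located minimum at ωB97M-V/def2-TZVP//B3LYP-D3(BJ)/def2-SVP in the gas phase. The same structures yield a -3.2 kcal/mol reaction energy in electronic energy between the reactant and the product, each at its lowest located minimum at ωB97M-V/def2-TZVP//B3LYP-D3(BJ)/def2-SVP in the gas phase. From B3LYP-D3(BJ)/def2-SVP to ωB97M-V/def2-TZVP//B3LYP-D3(BJ)/def2-SVP the barrier, counted from the reactant at its lowest located minimum, rises by 1.8 kcal/mol; both barriers are in electronic energy in the gas phase.

Two levels remain, one functional with two basis sets. The first of them brings a barrier of 22.5 kcal/mol in electronic energy above the reactant at its lowest located minimum at ωB97X-D/6-311+G(d,p)//B3LYP-D3(BJ)/def2-SVP in the gas phase. With it goes a 2.8 kcal/mol reaction energy in electronic energy between the reactant and the product, each at its lowest located minimum at ωB97X-D/6-311+G(d,p)//B3LYP-D3(BJ)/def2-SVP in the gas phase. From B3LYP-D3(BJ)/def2-SVP to ωB97X-D/6-311+G(d,p)//B3LYP-D3(BJ)/def2-SVP the barrier, counted from the reactant at its lowest located minimum, rises by 3.9 kcal/mol; both barriers are in electronic energy in the gas phase.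

What remains is the second basis set. Here the step has a barrier of 19.9 kcal/mol in electronic energy above the reactant at its lowest located minimum at ωB97X-D/def2-TZVP//B3LYP-D3(BJ)/def2-SVP in the gas phase. The step as a whole comes to a -6.3 kcal/mol reaction energy in electronic energy between the reactant and the product, each at its lowest located minimum at ωB97X-D/def2-TZVP//B3LYP-D3(BJ)/def2-SVP in the gas phase. From B3LYP-D3(BJ)/def2-SVP to ωB97X-D/def2-TZVP//B3LYP-D3(BJ)/def2-SVP the barrier, counted from the reactant at its lowest located minimum, rises by 1.3 kcal/mol; both barriers are in electronic energy in the gas phase.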